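Which bonds have to be made and broken in `C/[N:5]=[N+:3](\C)[N-:6]C(=O)C(F)(F)F.C/[CH:4]=[CH:1]/OC(F)(F)F>>C[N:5]1[N:3](C)[N:6](C(=O)C(F)(F)F)[C@H:4](C)[C@H:1]1OC(F)(F)F`? The step drawn here, read from left to right, is a 1,3-dipolar cycloaddition of an azimine to an alkene. Two bonds form, N5-C1 and N6-C4, and none of the drawn bonds breaks outright. N5-N3 drops to a single bond. C1-C4 drops to a single bond.

What do you have on the left? The azimine `C/[N:5]=[N+:3](\C)[N-:6]C(=O)C(F)(F)F` is an open chain of three nitrogens, N5, N3 and N6. N5 carries a methyl group and is double-bonded to N3. N3 carries the second methyl group and the formal positive charge. N6 is joined to N3 by a single bond, carries the formal negative charge, and bears a trifluoroacetyl group through its carbonyl carbon.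

And the partner? The alkene `C/[CH:4]=[CH:1]/OC(F)(F)F` has its double bond between C1 and C4. C1 bears a hydrogen and a trifluoromethoxy group, attached through its oxygen. C4 bears a hydrogen and a methyl group. The double bond is drawn with the trifluoromethoxy and methyl groups on opposite sides.

Which end meets which? N5 meets C1, the carbon with the trifluoromethoxy group, and N6 meets C4, the carbon with the methyl group. At the saddle point the reacting atoms form a ring of five atoms, and the transition state is endo. Endo and exo go by the alkene's methyl group here, and not by its ether group.

The product `C[C@@H:4]1[C@@H:1](OC(F)(F)F)[N:5](C)[N:3](C)[N:6]1C(=O)C(F)(F)F` is a saturated five-membered ring of three nitrogens and two carbons, with no formal charge left on N3 or N6. C1 and C4 are now stereocentres.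

Barriers from the separated molecules, in electronic energy, in the gas phase, on geometries optimised at B3LYP-D3(BJ)/def2-SVP. -1.8 kcal/mol: by so much this step's barrier moves from M06-2X/def2-TZVP, 17.3 kcal/mol, to ωB97M-V/def2-TZVP, 15.5 kcal/mol. In its class, 154 steps computed alike, the same change comes to -0.6 kcal/mol in the median and to between -1.4 kcal/mol and +0.2 kcal/mol in eight of ten: this step lies under the lower end of that span. A next step of this class computed alike: its barrier at M06-2X/def2-TZVP plus the class's median, give or take 0.8 kcal/mol, is what to expect at ωB97M-V/def2-TZVP: it held in eight of ten or more of these steps. For this step the sum is 16.7 kcal/mol and the barrier at ωB97M-V/def2-TZVP 15.5 kcal/mol: 1.2 kcal/mol apart, outside the allowance.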